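The question is how the step `CC(C)/[CH:3]=[S+:2]/[O-:9].Clc1ccc([C:8]#[CH:1])cc1>>CC(C)[C@H:3]1[S:2][O:9][C:8](c2ccc(Cl)cc2)=[CH:1]1` runs: which bonds change, what its transition state looks like and how high its barrier stands.

Seeing these structures, the forecaster thought that the carbon-sulfur-oxygen unit would act as a dipole whose ends C3 and O9 would add across the triple bond. It reasoned that polarity would pair C3 with the terminal alkyne carbon C1, and it expected the aryl ring at C8 to delocalize the charge building there while oxygen closed in. The forecaster concluded that C3-C1 would run ahead of O9-C8, and it expected the oxygen-carbon distance to be noticeably longer at the transition state. The forecaster judged alkynes to be sluggish dipolarophiles and sulfines to be dipoles of moderate reactivity, so it expected a barrier to match, counted from the prereactive complex. The forecaster assumed a strongly exothermic reaction, and it judged the transition state to be central.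

The step drawn here, read from left to right, is a 1,3-dipolar cycloaddition of a sulfine (a thiocarbonyl oxide) to an alkyne.

Of the two molecules, partner A is `CC(C)/[CH:3]=[S+:2]/[O-:9]`, which bears S2, C3 and O9, and partner B is `[CH:1]#[C:8]c1ccc(Cl)cc1`, which bears C1 and C8. In the drawing, C3 carries the isopropyl group and is doubly bonded to S2, which bears a formal positive charge, while O9 bears a formal negative one. C8 carries the chlorophenyl ring, and C1 is the terminal alkyne carbon with its hydrogen. Two bonds form, C3-C1 and O9-C8, and they close a five-membered ring in which S2 and O9 are neighbours. C3-S2 drops to a single bond, and C1-C8 drops to a double bond.

Does the path pass through an intermediate on its way to that ring? The path runs in one stage, crossing a saddle point with a single imaginary frequency of 392i cm-1. What do the two forming bonds look like there? The optimised saddle point has C3-C1 measuring 2.06 Å at the transition state; the forecast of 2.15 Å for C3-C1 was 0.09 Å too long, which counts as a hit. At the oxygen end the same structure has O9-C8 measuring 2.51 Å; the forecast of 2.50 Å for O9-C8 was 0.01 Å too short, which counts as a hit. The finished ring has C3-C1 measuring 1.51 Å at the product end of the path and O9-C8 measuring 1.37 Å.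

For the bonding, the bond orders are of Wiberg's kind, in the IAO basis, at B3LYP-D3(BJ)/def2-SVP. The bond order of C3-C1 at the transition state, 0.42, is larger than that of O9-C8, 0.19. The same transition state has a C3-S2 bond order of 1.29 at the transition state, a C1-C8 bond order of 2.41 and an S2-O9 bond order of 1.17. How far have the new bonds come? C3-C1 stands at 41% of its change in bond order, and O9-C8 stands at 18% of its change in bond order. On average the two forming bonds stand at 30% of their change in bond order. As to the look of the saddle point, the blind forecast that the transition state would be central does not hold: this is an early transition state. Turning to the motion across it, C3-C1 makes up 83% of the stretching of the two forming bonds in the imaginary mode, and O9-C8 makes up 17% of the stretching of the two forming bonds in the imaginary mode.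

How do the frontier orbitals of the two partners line up? Partner A has the HOMO of partner A at -6.7 eV at B3LYP-D3(BJ)/def2-SVP and the LUMO of partner A at -1.9 eV at B3LYP-D3(BJ)/def2-SVP. Partner B has the HOMO of partner B at -6.5 eV at B3LYP-D3(BJ)/def2-SVP and the LUMO of partner B at -1.3 eV at B3LYP-D3(BJ)/def2-SVP. Set crosswise, the gap from the HOMO of partner A to the LUMO of partner B at B3LYP-D3(BJ)/def2-SVP, 5.3 eV, is larger than the gap from the HOMO of partner B to the LUMO of partner A at B3LYP-D3(BJ)/def2-SVP, 4.6 eV.

What remains is the energy of the step. For the figures that follow, unless something else is named, an energy here is an electronic energy with zero-point energy at ωB97M-V/def2-TZVP on geometries from B3LYP-D3(BJ)/def2-SVP in the gas phase, and a barrier is counted from the complex of the two partners. Both molecules must change shape to reach the saddle point, and the electronic distortion energy of partner B at B3LYP-D3(BJ)/def2-SVP in the gas phase, 9.6 kcal/mol, is smaller than that of partner A, 12.5 kcal/mol. Against that cost the calculation sets an electronic interaction energy of -12.8 kcal/mol between the two distorted partners at the transition state at B3LYP-D3(BJ)/def2-SVP in the gas phase. The balance of the whole step comes out as a reaction energy of -45.3 kcal/mol in electronic energy with zero-point energy between the minima at the two ends of the path at ωB97M-V/def2-TZVP//B3LYP-D3(BJ)/def2-SVP in the gas phase.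

How high, then, is the climb? A first figure is a 9.4 kcal/mol barrier in electronic energy above the separated molecules at B3LYP-D3(BJ)/def2-SVP in the gas phase. Last comes a 26.4 kcal/mol barrier in electronic energy with zero-point energy above the complex of the two partners at ωB97M-V/def2-TZVP//B3LYP-D3(BJ)/def2-SVP in the gas phase. The blind forecast of 19.0 kcal/mol for the barrier in electronic energy with zero-point energy above the complex of the two partners at ωB97M-V/def2-TZVP//B3LYP-D3(BJ)/def2-SVP in the gas phase was 7.4 kcal/mol too low.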